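`C[Si](C)(C)[N:3]=[N+:9]=[N-:6].COC[CH:8]=[CH2:1]>>COC[C@H:8]1[N:6]=[N:9][N:3]([Si](C)(C)C)[CH2:1]1`

`C[Si](C)(C)[N:3]=[N+:9]=[N-:6].O=C[CH:8]=[CH2:1]>>C[Si](C)(C)[N:3]1[N:9]=[N:6][C@H:8](C=O)[CH2:1]1`

One class holds both reactions shown: taken from left to right as drawn, either one is a 1,3-dipolar cycloaddition of an azide to an alkene.

Both reactions have the same azide on the left-hand side: trimethylsilyl azide, a chain of three nitrogen atoms with the silicon on N3, a formal positive charge on the central N9 and a formal negative charge on the terminal N6. Its partner in each case is an alkene with a methylene end at C1 and one substituent on C8. On the right-hand side of each reaction stands a single molecule with a ring of five atoms: C8, N6, N9, N3 and C1. Two bonds form, N3-C1 and N6-C8. None breaks: C1-C8 drops to a single bond, and N3-N9 drops to a single bond. N9 and N6 carry no formal charge on the right-hand side. The one group that changes is the substituent on C8: a methoxymethyl group in the methoxymethyl member, a formyl group in the formyl member. On both sides of either reaction this group is bonded directly to C8, an atom whose bonds change. In the methoxymethyl member a methylene carbon joins the group to C8, with the ether oxygen on that carbon; in the formyl member the carbonyl carbon is the atom on C8.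

Lower means further towards the negative; at 1.0 kcal/mol or less apart, two reaction energies are too close to call; either member's reaction energy is a difference between the separate, relaxed molecules of the two sides: right-hand side less left-hand side; neither the kind of energy nor the level changes: each number is an electronic reaction energy at B3LYP-D3(BJ)/def2-SVP; the four numbers rest on the structures optimised in the gas phase. Taken in the gas phase, the reaction energy is -23.6 kcal/mol in the methoxymethyl member's case and -18.5 kcal/mol in the formyl member's: the methoxymethyl member is lower in reaction energy by 5.1 kcal/mol. In a conductor-like polarizable continuum model of toluene the reaction energy of the methoxymethyl member is -23.8 kcal/mol and that of the formyl member -18.4 kcal/mol; the two differ by 5.4 kcal/mol, with the methoxymethyl member the lower. On paper, the formyl member's reaction forwards and the methoxymethyl member's backwards add up to an exchange, whose energy is the formyl member's reaction energy less the methoxymethyl member's. Between the gas phase and the conductor-like model of toluene the shifts in reaction energy are -0.2 kcal/mol for the methoxymethyl member, +0.1 kcal/mol for the formyl member: the difference goes from +5.1 kcal/mol to +5.4 kcal/mol, a change of 0.3 kcal/mol. Within the class (837 counted pairs from 758 reactions), a pair's difference changes by a median of 0.3 kcal/mol, against 0.5 kcal/mol for a reaction energy alone, both as sizes; in eight pairs out of ten the change is 0.7 kcal/mol or less; for the 574 pairs that can be ranked in the gas phase, the ranking in the conductor-like model of toluene is the same in 541, reversed in none and too close to call in 33; this pair was itself counted for the class. If a further pair from the class is to be judged, no correction is applied: the difference in the gas phase is taken over in the conductor-like model of toluene, and eight times out of ten that misses by 0.7 kcal/mol or less; of the 574 ranked pairs the ranking survives in 541; for a single reaction energy the median shift is 0.5 kcal/mol: above a difference's 0.3 kcal/mol, yet under twice that; what is measured is the change of medium, not the error of the continuum model. For this pair the rule is off by 0.3 kcal/mol, a miss within the 0.7 kcal/mol that covers eight pairs in ten; and the methoxymethyl member keeps the lower reaction energy from the gas phase to the conductor-like model of toluene.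

How often such an estimate holds was counted on some computed cases of the class; for further cases it may hold less often.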